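`C/[N:3]=[C:6](/N)[C:4](=[O:2])[NH:9]O`

Two bonds carry this rearrangement as drawn: N9-N3 forms and N9-C4 breaks. The whole change is `C/[N:3]=[C:6](/N)[C:4](=[O:2])[NH:9]O>>C[N:3]([C:6](N)=[C:4]=[O:2])[NH:9]O`. In the reactant `C/[N:3]=[C:6](/N)[C:4](=[O:2])[NH:9]O` the nitrogen N9, which bears a hydroxyl group and a hydrogen, is attached to the carbonyl carbon C4. That carbon is joined to C6, and C6 holds an amino group and a double bond to N3, the nitrogen with the methyl group. In the product `C[N:3]([C:6](N)=[C:4]=[O:2])[NH:9]O` N9 stands on N3, and C4 keeps only two neighbours, C6 and O2. The drawn structures show what goes with the migration. C6-N3 drops to a single bond, and C4-C6 rises to a double bond, so that C6, C4 and O2 end as a chain of two cumulated double bonds. The atoms N9, C4, C6 and N3 are linked in a row in the reactant, so the new bond closes a ring; at the transition state the reacting atoms form a ring of four.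

Three questions are open. How high is the barrier for moving N9 across this ring? Where on the path does the transition state lie? How far has each of the two bonds at N9 come at the points along the way?

Conventions come before any number: bond orders are Wiberg bond orders in the IAO basis and charges are IAO charges. For the energies, the level is B3LYP-D3(BJ)/def2-SVP in the gas phase and the energies are given in electronic energy, unless something else is named; a barrier is counted from the minimum at the reactant end of the path.

The path is followed from the reactant end. The thing to look at is N9 and its distances to its old partner C4 and its new partner N3. In the calculation, 25% into the stretch of the path in which the bonds change, the electronic energy at B3LYP-D3(BJ)/def2-SVP in the gas phase stands at 77.1 kcal/mol above the minimum at the reactant end of the path; N9-N3 is 1.97 Å long (bond order 0.31), N9-C4 is 1.50 Å long (0.94).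

The next matter is the position of the top of the profile, and here the transition state lies at 36% of the stretch of the path in which the bonds change. Its character is given as well: judged by how far the bond changes have come, the transition state is central. Of the two bonds at N9 there, at the transition state, N9-N3 is further along than N9-C4. The progress of each bond can also be located on the path: N9-N3 reaches half of its change at 33% of the stretch of the path in which the bonds change, while N9-C4 reaches half of its change at 48% of that stretch.

Beyond the top, the same two distances at N9 are the ones to read again, along with the energy. The computed path shows that 49% into the stretch of the path in which the bonds change, the electronic energy at B3LYP-D3(BJ)/def2-SVP in the gas phase stands at 78.5 kcal/mol above the minimum at the reactant end of the path; N9-N3 is 1.55 Å long (bond order 0.87), N9-C4 is 1.64 Å long (0.63).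

What remains is the overall form of the path and the height of the climb. As to the form, the path runs in two stages through a single transition state, with no minimum between them. The profile itself has a barrier in electronic energy above the minimum at the reactant end of the path at B3LYP-D3(BJ)/def2-SVP in the gas phase that comes to 84.3 kcal/mol. A single-point energy on the same geometries yields a barrier in electronic energy above the minimum at the reactant end of the path at ωB97M-V/def2-TZVP//B3LYP-D3(BJ)/def2-SVP in the gas phase that comes to 86.2 kcal/mol.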